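`CCOC(=O)[C:1](/[CH:6]=[CH:7]\[CH:3]=[CH2:4])=[C:9]=O`

How far apart do C4 and C9 still stand when this molecule crosses its transition state? The reaction as drawn is `CCOC(=O)[C:1](/[CH:6]=[CH:7]\[CH:3]=[CH2:4])=[C:9]=O>>CCOC(=O)[C:1]1=[CH:6][CH:7]=[CH:3][CH2:4][C:9]1=O`. As drawn, from left to right, this step is a six-electron ring closure of a dienylketene to a cyclohexa-2,4-dienone.

What can be read off the drawing alone? C9-C4 forms. Nothing breaks as drawn. C1-C6 rises to a double bond, and so does C7-C3. C9-C1 drops to a single bond, as do C6-C7 and C3-C4. The product as drawn holds a six-membered ring. As for the neighbours, the ester group sits on C1, C9 carries the ketene oxygen, and C4 is a methylene end. That leaves several questions open. Do these changes run through one saddle point or come apart? How far has the new bond come at that saddle point? What does the crossing cost, and where does it end?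

Start with the saddle point itself, since everything else rests on it. The optimised structure has a single imaginary frequency of 474i cm-1. The opening question now has its answer: the structure shows a C9-C4 distance of 2.18 Å at the transition state, set against a C9-C4 distance of 1.53 Å at the product end of the path.

A distance alone says little about bonding, so bond orders come next. The bond orders are of Wiberg's kind, in the IAO basis and the charges are IAO charges, at B3LYP-D3(BJ)/def2-SVP. At the saddle point the calculation finds a C9-C4 bond order of 0.31 at the transition state. C9-C4 stands at 30% of its change in bond order. For the pair that end as double bonds, the structure shows a C1-C6 bond order of 1.22 and a C7-C3 bond order of 1.26. For the three that end as single bonds, it shows a C9-C1 bond order of 1.37, a C6-C7 bond order of 1.59 and a C3-C4 bond order of 1.59. Do these changes separate into distinct phases? Along the path the bonds change in one stage.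

What happens to the charges on the two closing atoms? The calculation has C9 with a charge of 0.48 e at the reactant end of the path and C9 with a charge of 0.41 e at the transition state. Its counterpart is C4 with a charge of -0.29 e at the reactant end of the path and C4 with a charge of -0.33 e at the transition state.

Where, then, does this point lie between the two ends? The transition state is early.

Only the energies remain to be asked for. What follows is free energy (harmonic, 1 atm) at ωB97M-V/def2-TZVP on geometries from B3LYP-D3(BJ)/def2-SVP in the gas phase wherever nothing else is named, with each barrier counted from the minimum at the reactant end of the path. How high is the crossing? The computed answer is a 12.7 kcal/mol barrier in free energy (harmonic, 1 atm) above the minimum at the reactant end of the path at ωB97M-V/def2-TZVP//B3LYP-D3(BJ)/def2-SVP in the gas phase. And where does the step end? The calculation closes it with a reaction energy of -21.0 kcal/mol in free energy (harmonic, 1 atm) between the minima at the two ends of the path at ωB97M-V/def2-TZVP//B3LYP-D3(BJ)/def2-SVP in the gas phase.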